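The forecaster could see the structures, the bonds that change, the level and the medium. It could see no number from the calculation. I begin where it began, with the drawing. As drawn, from left to right, this step is a transfer of two hydrogens from an amine borane to a carbonyl group. Partner A is `[BH3-:4][NH3+:9]`, which bears B4, H4, H9 and N9, and partner B is `[O:5]=[CH:3]C(F)F`, which bears C3 and O5.

I read the atoms one at a time. In partner A, B4 carries H4 and N9 carries H9. In partner B, C3 is doubly bonded to O5 and also carries a difluoromethyl group. H4 has to go from B4 to C3. H9 has to go from N9 to O5. Two bonds form: H4-C3 and H9-O5. Two bonds break: B4-H4 and H9-N9. C3-O5 drops to a single bond. That much is drawn, and I commit to it. Everything beyond it is judgement.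

Now the line of the forecast. The forecaster reasoned that the difluoromethyl group would make C3 more electrophilic than the carbon of a plain aldehyde. It reasoned that this should speed the arrival of H4 at C3 and pull the barrier down. It thought the strong new bonds should help in the same direction. It expected a barrier below that of an unactivated aldehyde and guessed one definite value for it.

Next, the lengths. The forecaster judged the B4-H4 bond long and weak. It expected that bond to stretch only moderately at the transition state. It expected H4-C3 to stay well beyond a normal carbon-hydrogen bond. It pictured H4 short of the midpoint on its way across. It concluded that the transition state would be early.

Now I turn to the calculation and take one item at a time. The saddle point comes with a single imaginary frequency of 437i cm-1. The path has a single stage.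

How high does it stand? Unless something else is named, an energy here is an electronic energy at M06-2X/def2-TZVP on geometries from B3LYP-D3(BJ)/def2-SVP in the gas phase, and a barrier is counted from the separated molecules. Between the two sides of the step lies a reaction energy of -34.7 kcal/mol in electronic energy between the separate, relaxed molecules of the two sides at M06-2X/def2-TZVP//B3LYP-D3(BJ)/def2-SVP in the gas phase. I go to the barrier now. The calculation gives a barrier of 3.9 kcal/mol in electronic energy above the complex of the two partners at M06-2X/def2-TZVP//B3LYP-D3(BJ)/def2-SVP in the gas phase. Next comes a barrier of -3.7 kcal/mol in electronic energy above the separated molecules at M06-2X/def2-TZVP//B3LYP-D3(BJ)/def2-SVP in the gas phase. The blind forecast of 15.0 kcal/mol for the barrier in electronic energy above the separated molecules at M06-2X/def2-TZVP//B3LYP-D3(BJ)/def2-SVP in the gas phase lies 18.7 kcal/mol over the calculated value.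

Where does the energy go at the saddle point? I look at the price of shape. The electronic distortion energy of partner B at B3LYP-D3(BJ)/def2-SVP in the gas phase, 12.2 kcal/mol, is smaller than that of partner A, 13.7 kcal/mol. Against that price stands an electronic interaction energy of -34.1 kcal/mol between the two distorted partners at the transition state at B3LYP-D3(BJ)/def2-SVP in the gas phase.

The electrons are next. The gap from the HOMO of partner A to the LUMO of partner B at B3LYP-D3(BJ)/def2-SVP, 5.5 eV, is smaller than the gap from the HOMO of partner B to the LUMO of partner A at B3LYP-D3(BJ)/def2-SVP, 8.0 eV. The charges are IAO charges and the bond orders are of Wiberg's kind, in the IAO basis, at B3LYP-D3(BJ)/def2-SVP. Partner A has given up 0.29 e of charge at the transition state, and partner B has taken up 0.29 e of charge at the transition state.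

I go to the hydrogen on boron. Boron binds H4 with a B4-H4 distance of 1.24 Å at the reactant end of the path, and then with a B4-H4 distance of 1.35 Å at the transition state. The forecast of 1.35 Å for B4-H4 is exactly the calculated value and counts as a hit.

I cross to the carbon side. Carbon ends up binding H4 with an H4-C3 distance of 1.11 Å at the product end of the path, and the path passes through an H4-C3 distance of 1.43 Å at the transition state. The forecast of 1.45 Å for H4-C3 is 0.02 Å longer than the calculated value and counts as a hit.

I take the other hydrogen. H9 sits between its two neighbours with an H9-N9 distance of 1.10 Å and an H9-O5 distance of 1.47 Å.

Lengths are done, and I move to bond orders. The bond order of H4-C3 at the transition state, 0.38, is larger than that of H9-O5, 0.22. The bond order of H9-N9 at the transition state, 0.67, is larger than that of B4-H4, 0.55. The two bonds between heavy atoms carry a C3-O5 bond order of 1.46 at the transition state and a B4-N9 bond order of 0.88.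

How far has each bond come? H4-C3 has made 38% of its change in bond order, and B4-H4 has made 40% of its change in bond order. At the transition state, B4-H4 and H4-C3 are about equally far along. H9-O5 has made 23% of its change in bond order at the transition state, and H9-N9 has made 23% of its change in bond order. Along the path H9-O5 and H9-N9 change together. On average the four forming and breaking bonds stand at 31% of their change in bond order at the transition state. The blind forecast that the transition state would be early holds: the saddle point is early.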